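`[cH:9]1[cH:3][n:5][n:2][cH:10][n:11]1.CC/[CH:8]=[CH:4]/C>>CC[C@@H:8]1[C@H:10]2[N:2]=[N:5][C@H:3]([CH:9]=[N:11]2)[C@H:4]1C`

`[cH:9]1[cH:3][n:5][n:2][cH:10][n:11]1.C/[CH:4]=[CH:8]/[N+](=O)[O-]>>C[C@@H:4]1[C@H:3]2[CH:9]=[N:11][C@H:10]([N:2]=[N:5]2)[C@H:8]1[N+](=O)[O-]`

The two reactions shown share their class: either one, taken from left to right as drawn, is a Diels-Alder reaction of an azine with an alkene or allene.

The ethyl member and the nitro member start from the same azine on the left-hand side, a six-membered ring of the atoms C9, C3, N5, N2, C10 and N11, with three carbons and three nitrogens. Its partner on that side is an open-chain alkene with the double bond C4-C8 and a methyl group on C4. The right-hand side of each reaction is one bicyclic molecule in which C3 and C10 are the bridgeheads, linked by three two-atom bridges: N5-N2, C9-N11 and C4-C8. Two bonds form, C3-C4 and C10-C8, and neither has a counterpart on the left-hand side. C4-C8 drops to a single bond. Within the former azine ring, N5-N2 and C9-N11 are double bonds on the right-hand side, while C3-N5, N2-C10, C9-C3 and C10-N11 are single bonds there. The one group that is changed stands on C8: an ethyl group in the ethyl member, a nitro group in the nitro member. On each side of either reaction this group is bonded directly to C8, an atom whose bonds change, and on the right-hand side C8 also carries the new bond to C10.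

Both reaction energies are defined alike: the difference between the separate, relaxed molecules of the two sides, with the left-hand side subtracted; lower means more negative or less positive, and a lower member is named only where the two differ by more than 1.0 kcal/mol; the same structures, those optimised in the gas phase, are used in both media; the reaction energies compared are electronic ones, from the single level B3LYP-D3(BJ)/def2-SVP.

Taken in the gas phase, the reaction energy is -15.3 kcal/mol in the ethyl member's case and -12.6 kcal/mol in the nitro member's, so that the ethyl member lies 2.7 kcal/mol lower.

The ethyl member's reaction energy in a conductor-like polarizable continuum model of toluene amounts to -14.9 kcal/mol, the nitro member's to -11.1 kcal/mol; the difference comes to 3.8 kcal/mol, and the lower value belongs to the ethyl member.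

The difference, the nitro member's reaction energy less the ethyl member's, is what a formal exchange would cost or give: the nitro member's reaction forwards together with the ethyl member's backwards.

The ethyl member's reaction energy shifts by +0.4 kcal/mol between the gas phase and the conductor-like model of toluene; the nitro member's shifts by +1.5 kcal/mol; that takes the difference from +2.7 kcal/mol to +3.8 kcal/mol: a change of 1.1 kcal/mol.

From 277 reactions of this class 319 pairs were formed and counted: one reaction energy shifts by 0.9 kcal/mol and a pair's difference by 0.4 kcal/mol (median sizes); in eight pairs out of ten the difference changes by 0.7 kcal/mol at most; ranking is possible in the gas phase for 233 pairs: in the conductor-like model of toluene the ranking comes out the same in 217, opposite in none, too close to call in 16; the pairs counted for the class include this pair.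

In the case of one more pair from this class, estimate the difference in the conductor-like model of toluene by the one in the gas phase; eight times out of ten the two lie within 0.7 kcal/mol; the ranking is kept in 217 of 233 ranked pairs; single reaction energies are shifted at least twice as much, 0.9 kcal/mol against 0.4 kcal/mol in the median; the 0.7 kcal/mol reflects how the differences scatter, not how accurate the continuum model is.

Carried over unchanged, this pair's difference would be off by 1.1 kcal/mol, outside the 0.7 kcal/mol allowed; and the ethyl member keeps the lower reaction energy from the gas phase to the conductor-like model of toluene.

How often such an estimate holds was counted on some computed cases of the class; for further cases it may hold less often.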